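What is the barrier of the step `c1cc[c:6]([O:2][C:7](C2CC2)=[S:8])cc1>>c1cc[c:6]([S:8][C:7](C2CC2)=[O:2])cc1`, and how many numbers does its one saddle point carry?

The bond C6-S8 has to form and the bond C6-O2 has to break. O2-C7 rises to a double bond and C7-S8 drops to a single bond. C6 is the ring carbon of the phenyl group, bound to O2 in the reactant and to S8 in the product. C7 carries the cyclopropyl ring on both sides of the arrow; this ring has three atoms and is drawn unchanged in the product. The step drawn here, read from left to right, is a 1,3 shift of an aryl group from oxygen to sulfur in O-aryl thiono compounds.

Three questions stay open. How high does the saddle point stand above the reactant? Where does it stand in each kind of energy? Where does it stand at each level of theory?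

Unless the sentence names something else, read every energy as electronic energy at ωB97M-V/def2-TZVP on geometries from B3LYP-D3(BJ)/def2-SVP in the gas phase and every barrier as measured from the reactant at its lowest located minimum. The answer starts with a barrier of 44.1 kcal/mol above the reactant at its lowest located minimum, in electronic energy at ωB97M-V/def2-TZVP//B3LYP-D3(BJ)/def2-SVP in the gas phase. Every number that comes now belongs to one and the same saddle point.

The zero-point term enters next, and the step has a barrier of 42.4 kcal/mol above the reactant at its lowest located minimum, in electronic energy with zero-point energy at ωB97M-V/def2-TZVP//B3LYP-D3(BJ)/def2-SVP in the gas phase. Enthalpy gives a barrier of 42.3 kcal/mol above the reactant at its lowest located minimum, in enthalpy at ωB97M-V/def2-TZVP//B3LYP-D3(BJ)/def2-SVP in the gas phase. Free energy comes next, with a barrier of 43.4 kcal/mol above the reactant at its lowest located minimum, in free energy (harmonic, 1 atm) at ωB97M-V/def2-TZVP//B3LYP-D3(BJ)/def2-SVP in the gas phase. The standard state fixes the concentration at which each dissolved species is counted, and so it names the reference of a free energy. On the molar standard state, the harmonic treatment comes to a barrier of 43.4 kcal/mol above the reactant at its lowest located minimum, in free energy (harmonic, 1 M) at ωB97M-V/def2-TZVP//B3LYP-D3(BJ)/def2-SVP in the gas phase. The low modes are the final item in this sequence, and their treatment gives a barrier of 42.7 kcal/mol above the reactant at its lowest located minimum, in free energy (low modes after Grimme, 1 atm) at ωB97M-V/def2-TZVP//B3LYP-D3(BJ)/def2-SVP in the gas phase. On the molar standard state, this treatment comes to a barrier of 42.7 kcal/mol above the reactant at its lowest located minimum, in free energy (low modes after Grimme, 1 M) at ωB97M-V/def2-TZVP//B3LYP-D3(BJ)/def2-SVP in the gas phase.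

What number does each level give on the same structures? Keeping the structures of the saddle point and of the minima on both sides as B3LYP-D3(BJ)/def2-SVP gave them, the barrier in electronic energy above the reactant at its lowest located minimum in the gas phase is 42.4 kcal/mol at B3LYP-D3(BJ)/def2-SVP, 41.8 kcal/mol at B3LYP-D3(BJ)/6-31G(d), 46.7 kcal/mol at M06-2X/def2-TZVP, 44.1 kcal/mol at ωB97X-D/6-311+G(d,p) and 44.1 kcal/mol at ωB97M-V/def2-TZVP. Each of these can be set against the level that produced the geometries. For the first comparison, from B3LYP-D3(BJ)/def2-SVP to B3LYP-D3(BJ)/6-31G(d)//B3LYP-D3(BJ)/def2-SVP the barrier, counted from the reactant at its lowest located minimum, moves by 0.6 kcal/mol: the two values count as about the same; both barriers are in electronic energy in the gas phase. For the second, from B3LYP-D3(BJ)/def2-SVP to M06-2X/def2-TZVP//B3LYP-D3(BJ)/def2-SVP the barrier, counted from the reactant at its lowest located minimum, rises by 4.3 kcal/mol; both barriers are in electronic energy in the gas phase. For the third, from B3LYP-D3(BJ)/def2-SVP to ωB97X-D/6-311+G(d,p)//B3LYP-D3(BJ)/def2-SVP the barrier, counted from the reactant at its lowest located minimum, rises by 1.7 kcal/mol; both barriers are in electronic energy in the gas phase.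

Where does the step lead? The step ends with a reaction energy of -8.4 kcal/mol between the minima at the two ends of the path, in electronic energy at B3LYP-D3(BJ)/def2-SVP in the gas phase. It also has a reaction energy of -9.5 kcal/mol between the minima at the two ends of the path, in electronic energy at ωB97M-V/def2-TZVP//B3LYP-D3(BJ)/def2-SVP in the gas phase.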